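Dear colleague, how high is the barrier when this copper hydride adds to its alkene? Here is the step, from a copper hydride complex to a copper alkyl: `[CuH:4]<-1<-2(<-[P](CC[P:2]2(C(C)C)C(C)C)(C(C)C)C(C)C)<-[CH:3](CNC(=S)N/N=C2\C(=O)Nc3ccc(OC(F)(F)F)cc32)=[CH2:1]1>>[Cu:4]<-1([C@@H:3](CNC(=S)N/N=C2/c3cc(OC(F)(F)F)ccc3NC2=O)[CH3:1])<-[P](C(C)C)(CC[P:2]1(C(C)C)C(C)C)C(C)C`. The step is an insertion of an alkene into a copper-hydrogen bond that leaves copper on the inner carbon. At the start, Cu4 holds H4, the side-on alkene C3-C1 and both phosphorus atoms of a chelate, one of them P2. OrbMol v2 (a neural network potential) supplied both energies and geometries; OrbMol v2 was fitted to ωB97M-V/def2-TZVPD, and a small network trained at this level on similar steps corrected energies and geometries alike. The ligands on Cu4 at the start include bis(diisopropylphosphino)ethane. The ethane bridge and the phosphorus atoms close a chelate ring with Cu4, and that ring stays on the metal throughout. C3 carries a chain that ends in a thiosemicarbazone on a fused bicyclic lactam with a trifluoromethoxy group. Copper holds neither the sulfur nor the nitrogens of that chain in either drawing.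

Which atoms move? By the drawing, C1-H4 forms, and Cu4-H4 and Cu4-C1 break. At the end, C1 is a methyl group on C3, and C3 is a stereocentre bound to Cu4, C1, the chain and its own hydrogen. Which way round does the alkene add? The direction of addition was fixed by the drawing and not chosen by the calculation, and the direction with Cu4 on C1 is not part of this account. Did any other site get a trial? No other reactive group of the molecule was examined. And which spin state applies? The complex was taken as a singlet throughout.

Now the shape, beginning with the travelling hydrogen. Cu4-H4 is 1.59 Å in the first minimum and 1.61 Å at the saddle. C1-H4 goes from 1.67 Å in the transition state to 1.10 Å in the second minimum. The carbons of the alkene come next. In the first minimum Cu4-C1 is 2.16 Å, at the saddle point 2.08 Å, in the second minimum 2.97 Å. In the first minimum C3-C1 is 1.36 Å, at the saddle point 1.42 Å, in the second minimum 1.53 Å. Then the bonds that hold the product on the metal. Cu4-C3 is 2.01 Å in the second minimum. At the transition state Cu4-P2 is 2.25 Å, in the second minimum 2.27 Å.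

On to the energies. Counting starts at the starting form, with gas-phase electronic energy. The path climbs to a saddle point 8.1 kcal/mol above the start. The path was traced from a single starting conformer. From there it descends to the copper alkyl. The second minimum sits 16.7 kcal/mol below the first. That alkyl faces an activation barrier of 24.8 kcal/mol for the way back. Zero-point energy is missing from the electronic energies, while a hydrogen moves in this step. The remaining steps of the cycle were not calculated.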